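Here is a step, `C[CH:8]=[N+:7]=[N-:5].C/[CH:3]=[CH:9]/C=O>>C[C@H:8]1[N:7]=[N:5][C@H:3](C)[C@H:9]1C=O`: which bonds have to change, and what does its reaction energy come to?

Two bonds have to be made: C8-C9 and N5-C3. No atom leaves either molecule.

The step drawn here, read from left to right, is a 1,3-dipolar cycloaddition of a diazo compound to an alkene.

The left side holds two molecules. One is diazoethane, `C[CH:8]=[N+:7]=[N-:5]`. Its C8 carries a methyl group and one hydrogen and ends in the two nitrogens, with the formal positive charge on N7 and the formal negative charge on N5. The other is crotonaldehyde, `C/[CH:3]=[CH:9]/C=O`, drawn trans about C9-C3. Its C3 carries a methyl group, and its C9 carries the aldehyde group. The right side holds one molecule, `C[C@H]1N=N[C@H](C)C1C=O`, a ring of five atoms in the sequence C8, N7, N5, C3, C9, with no formal charge on either nitrogen. C8-N7 drops to a single bond. C9-C3 drops to a single bond as well.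

Throughout this class two molecules become one; the level is B3LYP-D3(BJ)/def2-SVP in the gas phase, for geometries and harmonic frequencies too; both reaction energies are differences between the separate, relaxed molecules of the two sides, product side less reactant side; free energies are for ideal gases at 298.15 K, each species at 1 atm.

This step has an electronic reaction energy of -30.4 kcal/mol; in free energy it stands at -12.2 kcal/mol: a correction of +18.2 kcal/mol.

The entropy term alone comes to +14.6 kcal/mol: the product is one molecule where two moved and turned freely, and that motion is now vibration; the remaining +3.6 kcal/mol of the correction comes from zero-point energy and thermal enthalpy.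

Across all classes, over 22,021 computed steps in which two molecules become one (none larger than 28 non-hydrogen atoms), the corrections centre on a median of +18.1 kcal/mol, with four in five between +16.1 kcal/mol and +19.7 kcal/mol; a step of an unknown class can go by this: add 18.1 kcal/mol to its electronic reaction energy, give or take 2.0 kcal/mol. That margin comes from the classes counted, most of them cycloadditions, and does not hold for every class: many steps that join two molecules add only about 15 kcal/mol.

Set apart as this class, 719 counted steps show a median correction of +18.4 kcal/mol, with +17.2 kcal/mol to +19.5 kcal/mol for four in five; the step told here stands inside that range.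

The finer rule puts the reaction energy in free energy of a further step of the class at its electronic reaction energy plus 18.4 kcal/mol, margin 1.2 kcal/mol, as far as that range reaches from the median; what the margin covers is the correction's spread, not the error of a reaction energy.

This step by the coarser rule: -12.3 kcal/mol, against -12.2 kcal/mol from the calculation, a gap of 0.1 kcal/mol, inside that rule's margin of 2.0 kcal/mol.

By the class's median, -30.4 kcal/mol plus 18.4 kcal/mol, the estimate for this step is -12.0 kcal/mol: a gap of 0.2 kcal/mol to the computed -12.2 kcal/mol, inside the class's margin of 1.2 kcal/mol; on this step the rule by the count of molecules is the closer of the two.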